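`C[SiH:4](C)[CH2:9]/[CH:3]=[CH:7]/Oc1ccccc1>>C[SiH:4](C)[C@H:7](Oc1ccccc1)[CH:3]=[CH2:9]`

`C[SiH:4](C)[CH2:9]/[CH:3]=[CH:7]/c1cccc([N+](=O)[O-])c1>>C[SiH:4](C)[C@H:7](c1cccc([N+](=O)[O-])c1)[CH:3]=[CH2:9]`

As drawn, from left to right, either reaction is a 1,3-silyl shift of an allylsilane.

Same in both: silicon Si4 carries two methyl groups and one hydrogen, and it is bonded to the methylene carbon C9 of a three-carbon chain running C9, C3, C7. The double bond lies between C3 and C7 and is drawn trans. Si4-C7 forms and Si4-C9 breaks. In the same step C3-C7 drops to a single bond and C9-C3 rises to a double bond. The two methyl groups and the hydrogen stay on Si4 throughout.

The one change is the group on C7. In the phenoxy member, the atom bonded to C7 is an oxygen, and that oxygen carries an unsubstituted benzene ring. In the 3-nitrophenyl member, a ring carbon is bonded directly to C7, and the nitro group stands meta to that ring carbon. C7 gains the bond to silicon, so the changed group sits right on a reacting atom.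

Products: in each one, C3 and C9 make up a terminal vinyl group. C7 is now a stereocentre drawn with one configuration, and its four substituents are a hydrogen, Si4, C3 and the phenoxy or 3-nitrophenyl group. Each product is still a silane with a hydrogen on silicon.

Every barrier below is an electronic energy at B3LYP-D3(BJ)/def2-SVP; at 1.0 kcal/mol or less a gap counts as too close to call; the geometries come from the gas phase for both media; for either member a barrier is the height above the reactant at its lowest located minimum.

For the phenoxy member the barrier in the gas phase is 53.1 kcal/mol, for the 3-nitrophenyl member it is 46.9 kcal/mol, a gap of 6.2 kcal/mol with the 3-nitrophenyl member as the lower.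

The phenoxy member's barrier stands at 52.3 kcal/mol and the 3-nitrophenyl member's at 45.5 kcal/mol in a conductor-like polarizable continuum model of acetonitrile, a gap of 6.8 kcal/mol with the 3-nitrophenyl member as the lower.

From the gas phase to the conductor-like model of acetonitrile the phenoxy member's barrier moves by -0.8 kcal/mol and the 3-nitrophenyl member's by -1.4 kcal/mol; the gap between the two, counted as the 3-nitrophenyl member's barrier less the phenoxy member's, changes from -6.2 kcal/mol to -6.8 kcal/mol, by 0.6 kcal/mol.

Taking the counted pairs of the class together, 257 pairs of 198 reactions, barriers move by 1.1 kcal/mol in the median, gaps by 0.3 kcal/mol, each taken without its sign; in eight of ten pairs the gap moves by 0.9 kcal/mol at most; of the 166 pairs whose gap is called in the gas phase, the order in the conductor-like model of acetonitrile is the same in 160, the reverse in none and too close to call in 6; the count takes in this pair too.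

Should a further pair of this class come up, the gap in the gas phase carries over to the conductor-like model of acetonitrile as it is, within 0.9 kcal/mol in eight cases of ten; a single barrier is another matter: its median move, 1.1 kcal/mol, is at least twice the gap's, 0.3 kcal/mol; these numbers are on the change of medium alone, not on how true the continuum model is.

Here the gap moves by 0.6 kcal/mol, which is within the allowance of 0.9 kcal/mol; the pair's order holds: the 3-nitrophenyl member has the lower barrier in the gas phase and in the conductor-like model of acetonitrile.

How often such an estimate holds was counted on some computed cases of the class; for further cases it may hold less often.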